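`C[Si](C)(C)[C:1]([CH2:3][CH2:7][C:8](F)=[CH2:5])=[CH2:2]`

Start with the drawing. A trimethylsilyl group sits on C1 and a fluorine on C8, so each substituent stands on an inner alkene carbon. C2 and C5 are the methylene ends of the two double bonds. C3 and C7 are the two methylene carbons of the chain that links C1 to C8. The reaction as drawn: `C[Si](C)(C)[C:1]([CH2:3][CH2:7][C:8](F)=[CH2:5])=[CH2:2]>>C[Si](C)(C)[C:1](=[CH2:3])[CH2:2][CH2:5][C:8](F)=[CH2:7]`.

The step drawn here, read from left to right, is a Cope rearrangement. The molecules on the two sides of this step are the same, though atoms have changed places: the step is degenerate.

The bookkeeping: C5-C2 forms and C7-C3 breaks. C8-C7 rises to a double bond, and so does C3-C1. C5-C8 drops to a single bond, and so does C1-C2. The saddle point is a boat.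

The forecaster reasoned that a boat should lie well above a chair because of eclipsing along the forming and breaking bonds. It also expected repulsion between the two central carbons. The forecaster pictured C1 and C8 taking on partial radical character. It reasoned that the silyl group should stabilise such a centre moderately, and that the fluorine would do so weakly. The forecaster expected the boat barrier to come in below that of the unsubstituted diene. The forecaster reasoned that both sides were one compound, so the reaction energy should be essentially zero. A small positive remainder could appear, it reasoned, if the conformer reached after the saddle point were not the global minimum.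

Now the numbers. For the ground rules, unless something else is named, barriers are counted from the reactant at its lowest located minimum and given in electronic energy, in the gas phase, at ωB97M-V/def2-TZVP//B3LYP-D3(BJ)/def2-SVP.

The calculation gives a 43.1 kcal/mol barrier above the reactant at its lowest located minimum, in electronic energy at ωB97M-V/def2-TZVP//B3LYP-D3(BJ)/def2-SVP in the gas phase. The blind forecast of 38.0 kcal/mol for the barrier in electronic energy above the reactant at its lowest located minimum at ωB97M-V/def2-TZVP//B3LYP-D3(BJ)/def2-SVP in the gas phase was 5.1 kcal/mol too low.

Now the ladder of energy kinds. The next rung is a 41.8 kcal/mol barrier above the reactant at its lowest located minimum, in electronic energy with zero-point energy at ωB97M-V/def2-TZVP//B3LYP-D3(BJ)/def2-SVP in the gas phase.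

The enthalpy of activation is the enthalpy of the saddle point minus the enthalpy of the reactant.

That rung holds a 41.3 kcal/mol barrier above the reactant at its lowest located minimum, in enthalpy at ωB97M-V/def2-TZVP//B3LYP-D3(BJ)/def2-SVP in the gas phase. Free energy brings a 43.6 kcal/mol barrier above the reactant at its lowest located minimum, in free energy (harmonic, 1 atm) at ωB97M-V/def2-TZVP//B3LYP-D3(BJ)/def2-SVP in the gas phase. Changing the standard state brings a 43.6 kcal/mol barrier above the reactant at its lowest located minimum, in free energy (harmonic, 1 M) at ωB97M-V/def2-TZVP//B3LYP-D3(BJ)/def2-SVP in the gas phase. The low-mode treatment brings a 42.7 kcal/mol barrier above the reactant at its lowest located minimum, in free energy (low modes after Grimme, 1 atm) at ωB97M-V/def2-TZVP//B3LYP-D3(BJ)/def2-SVP in the gas phase. Its standard-state partner is a 42.7 kcal/mol barrier above the reactant at its lowest located minimum, in free energy (low modes after Grimme, 1 M) at ωB97M-V/def2-TZVP//B3LYP-D3(BJ)/def2-SVP in the gas phase.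

Next question: where does the count start? The path itself begins in a minimum of its own, which gives a 41.9 kcal/mol barrier above the minimum at the reactant end of the path, in electronic energy at ωB97M-V/def2-TZVP//B3LYP-D3(BJ)/def2-SVP in the gas phase.

Last, where the step leads. The geometry method has a reaction energy that comes to 0.0 kcal/mol between the minima at the two ends of the path, in electronic energy at B3LYP-D3(BJ)/def2-SVP in the gas phase. The path shows a reaction energy that comes to 0.0 kcal/mol between the minima at the two ends of the path, in electronic energy at ωB97M-V/def2-TZVP//B3LYP-D3(BJ)/def2-SVP in the gas phase. The two end species show a reaction energy that comes to 0.0 kcal/mol between the reactant and the product, each at its lowest located minimum, in electronic energy at ωB97M-V/def2-TZVP//B3LYP-D3(BJ)/def2-SVP in the gas phase. The blind forecast of 0.3 kcal/mol for the reaction energy in electronic energy between the reactant and the product, each at its lowest located minimum at ωB97M-V/def2-TZVP//B3LYP-D3(BJ)/def2-SVP in the gas phase was 0.3 kcal/mol too high, which counts as a hit.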